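Which ring of atoms holds the bond changes in this reaction, `C[N:2]([C:9](=O)O)[CH2:8]N>>C/[N:2]=[CH:8]/N.O=[CH:9]O`? The class of this step gathers steps that start from one molecule, drawn from two public data sets and recomputed at one level, in each of which, as here, a carbon-hydrogen bond forms, a carbon-hydrogen bond breaks, a carbon-nitrogen bond breaks and a carbon-nitrogen single bond becomes a double bond. For the class it counts which bonds change and which of them share an atom, nothing else in the molecule; no member has more than 10 non-hydrogen atoms.

What stands at the reacting atoms? The one starting molecule is a carbamic acid. Its nitrogen N2 bears three carbons: a methyl group, the acid carbon C9 and the methylene carbon C8. C9 bears a doubly bonded oxygen and a hydroxyl group. C8 bears an amino group and two hydrogens, and H8 is the one of these two that reacts. N2 carries no hydrogen. C8 and C9 are linked only through N2, and H8 stands three bonds from C9.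

Which atoms make up the ring, and which bonds change in it? At the saddle point the reacting atoms N2, C8, H8 and C9 form a ring of four atoms. C8-H8 breaks and C9-H8 forms. N2-C9 breaks, and C8-N2 rises to a double bond.

What stands on the right of the arrow? There are two molecules. One is formic acid, in which C9 now bears the former H8 where it bore N2. The other is a formamidine with its new double bond between C8 and N2. In it N2 bears the methyl group as its one other partner, and C8 bears the amino group and one hydrogen.

One level throughout, B3LYP-D3(BJ)/def2-SVP, geometries and harmonic frequencies included; 298.15 K, an ideal gas at 1 atm; in this class one molecule passes through the saddle point; each barrier is taken from the minimum at the reactant end of the path. Zero-point energy, thermal enthalpy and entropy all change on the way up; the first two changes, and minus the temperature times the third, make the electronic barrier a free energy of activation. This step's barrier goes from 79.9 kcal/mol in electronic energy to 76.4 kcal/mol in free energy: by -3.5 kcal/mol. 83 steps counted for the class: a median correction of -3.5 kcal/mol, four in five between -5.1 kcal/mol and -2.4 kcal/mol; this step's correction lies inside that range. To estimate a further step of this class, take 3.5 kcal/mol off its electronic barrier and expect to be within 1.6 kcal/mol, as for at least four in five counted steps. 79.9 kcal/mol less 3.5 kcal/mol leaves 76.4 kcal/mol; computed: 76.4 kcal/mol; the gap, 0.0 kcal/mol, lies inside the margin.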